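`C[Si](C)(C)[N:2]=[N+:3]=[N-:4].C1CC1[CH:6]=[CH2:5]>>C[Si](C)(C)[N:2]1[N:3]=[N:4][C@H:6](C2CC2)[CH2:5]1`

`C[Si](C)(C)[N:2]=[N+:3]=[N-:4].COC[CH:6]=[CH2:5]>>COC[C@H:6]1[N:4]=[N:3][N:2]([Si](C)(C)C)[CH2:5]1`

The pair shown is made of two reactions of a single class: from left to right as drawn, a 1,3-dipolar cycloaddition of an azide to an alkene each time.

The single change between the two structures is the group on C6: a cyclopropyl ring in the cyclopropyl member, a methoxymethyl group in the methoxymethyl member. On the left-hand side of each reaction stand two separate molecules, trimethylsilyl azide and a terminal alkene. The azide is the chain N2, N3, N4, with silicon on N2, a positive formal charge on N3 and a negative one on N4. The alkene has its double bond between C5, the methylene end, and C6. On the right-hand side stands one molecule, built on a ring of five atoms: N2, N3, N4, C6 and C5. In both members two bonds form, N2-C5 and N4-C6. N2-N3 drops to a single bond, C5-C6 drops to a single bond, and the formal charges on N3 and N4 are gone. The group sits directly on C6, an atom whose bonds change, on both sides. On the left C6 is an alkene carbon; on the right it is a ring carbon bonded to N4 and C5. In the cyclopropyl member C6 is bonded to a carbon of the three-membered ring. In the methoxymethyl member C6 is bonded to a methylene carbon, and that carbon carries the oxygen.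

Which member has the lower, that is the more negative, reaction energy is said only for differences above 1.0 kcal/mol; both reaction energies are defined alike: the difference between the separate, relaxed molecules of the two sides, with the left-hand side subtracted; reactants and products keep the structures optimised at B3LYP-D3(BJ)/def2-SVP, where their harmonic frequencies are computed as well; the level B3LYP-D3(BJ)/def2-SVP and the gas phase are common to the four reaction energies; free energy is meant at 298.15 K, with each molecule as an ideal gas at 1 atm; where two molecules become one, the free motion of two is traded for vibration in one, and the entropy so lost puts the reaction energy in free energy above the electronic one. In electronic energy the cyclopropyl member shows a reaction energy of -19.8 kcal/mol, the methoxymethyl member one of -23.6 kcal/mol, so that the methoxymethyl member lies 3.8 kcal/mol lower. In free energy the reaction energy of the cyclopropyl member is -3.4 kcal/mol and that of the methoxymethyl member -5.8 kcal/mol; the methoxymethyl member's reaction energy is the lower of the two, by 2.4 kcal/mol. The methoxymethyl member's reaction energy less the cyclopropyl member's equals the energy of an exchange on paper, in which the methoxymethyl member's reaction runs forwards and the cyclopropyl member's backwards. The shifts from electronic energy to free energy are +16.4 kcal/mol (the cyclopropyl member) and +17.8 kcal/mol (the methoxymethyl member); the difference was -3.8 kcal/mol and becomes -2.4 kcal/mol: a change of 1.4 kcal/mol. For 490 pairs from 505 reactions of the class, signs aside, the median is 17.6 kcal/mol for a reaction energy's shift and 0.4 kcal/mol for a difference's change, and 0.7 kcal/mol bounds the change in eight pairs out of ten; a lower member can be named in electronic energy in 350 pairs: in free energy the same member is lower in 320, the other in 1, and the call is too close in 29; this pair was itself counted. For a pair of the class that was not counted, take the difference as it stands in electronic energy and use that value in free energy: eight pairs out of ten stay within 0.7 kcal/mol; the ranking is kept in 320 of 350 ranked pairs; the 0.4 kcal/mol of a difference compares with 17.6 kcal/mol for a reaction energy on its own: at least double; the 0.7 kcal/mol reflects how the differences scatter, not how accurate the harmonic treatment is. The rule, applied to this pair, misses by 1.4 kcal/mol, outside the 0.7 kcal/mol allowed; in electronic energy as in free energy, the lower reaction energy belongs to the methoxymethyl member.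

How often such an estimate holds was counted on some computed cases of the class; for further cases it may hold less often.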